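The reaction as drawn is `O=S(=O)(Nc1cc[n:8]cc1Sc1ccccc1)C(F)(F)F.C=C[CH2:3][Br:2]>>C=C[CH2:3][n+:8]1ccc(NS(=O)(=O)C(F)(F)F)c(Sc2ccccc2)c1.[Br-:2]`. N8 is a ring nitrogen, and each of its two ring neighbours is a carbon bearing hydrogen. The ring carbon opposite N8 carries a nitrogen bearing the trifluoromethylsulfonyl group, and the carbon beside that one carries the phenylthio group. In the allyl bromide, C3 bears Br2 and a vinyl group. N8-C3 forms and C3-Br2 breaks; in the product N8 bears a formal positive charge and Br2 stands apart as bromide.

The reaction is a halide displacement at carbon by the ring nitrogen of a pyridine-type heteroarene.

How high is the barrier of this step? One saddle point can be quoted as several numbers, which raises two further questions. Which kind of energy is meant, and from which zero is the climb counted?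

Throughout this account, read electronic energy, gas phase, counted from the separated molecules, unless said otherwise. The neural network potential OrbMol v2 gave energies and geometries alike.

In this setting the calculation gives the step a barrier of 27.7 kcal/mol, in electronic energy, above the separated molecules. Only one starting conformer was followed.

What does the kind of energy do to that number? The free energy used here treats low modes after Grimme: each vibration's entropy lies between that of a harmonic oscillator and that of a free rotor, the softer vibrations standing closer to the rotor, while zero-point energy and enthalpy stay harmonic. For this step, going from electronic energy to free energy (298 K, 1 atm, low modes after Grimme) raises the barrier, counted from the separated molecules, by 13.6 kcal/mol. Most of that rise is the price of joining two freely moving molecules into one. The saddle point then stands at a barrier of 41.3 kcal/mol, in free energy, above the separated molecules.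

What about the zero? Two partners offer two of them, and the second is the pair held together. With that zero the step has a barrier of 32.0 kcal/mol, in electronic energy, above the complex of the two partners. Set side by side, counted from the complex of the two partners the barrier in electronic energy is 4.3 kcal/mol higher than counted from the separated molecules. The free-energy counterpart on the same zero is a barrier of 33.5 kcal/mol, in free energy, above the complex of the two partners. The potential's training target was ωB97M-V/def2-TZVPD, which it reproduces approximately.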